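One bond has to be made and one broken in `c1(N/C(S)=N/C2CCCCC2)c[n:1]cc(c1)N.c1c(ccc(c1)[CH2:5][Br:8])F>>Nc1c[n+:1](cc(c1)N/C(=N/C1CCCCC1)S)[CH2:5]c1ccc(F)cc1.[Br-:8]`: N1-C5 forms and C5-Br8 breaks. In kind, the step is a substitution of halide by the ring nitrogen of a pyridine-type ring. N1 is the ring nitrogen of the substrate, whose ring also bears an amino group. C5 is the methylene carbon of the fluorobenzyl bromide, bonded to Br8 and to the fluorinated benzene ring. In the products N1 bears a formal positive charge and Br8 stands alone as bromide.

How high is the saddle point between these two sides? Which number belongs to it when the kind of energy changes, and which when the zero of the count changes?

One convention serves as the base of all that comes next: gas-phase electronic energy is meant, measured from the separate molecules, unless noted. The source of both geometries and energies is a neural network potential named OrbMol v2. On that base the saddle point of this step has a barrier of 19.6 kcal/mol, in electronic energy, above the separated molecules. The path was followed from a single initial conformer.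

What does this number become beyond the bare electronic energy? The next kind of energy available in this case is free energy, with the low modes treated after Grimme. In that treatment each vibration's entropy lies between that of a harmonic oscillator and that of a free rotor, the softer vibrations standing closer to the rotor, while zero-point energy and enthalpy stay harmonic. The barrier from the isolated molecules rises by 15.2 kcal/mol when free energy (low modes treated after Grimme, 1 atm and 298 K) is used instead of electronic energy. The saddle point then has a barrier of 34.8 kcal/mol, in free energy, above the separated molecules.

How does the answer read when the two partners are taken as one unit? The saddle point then has a barrier of 29.9 kcal/mol, in electronic energy, above the complex of the two partners. From the partners' complex the electronic barrier is 10.3 kcal/mol higher than from the separated molecules. In free energy the same saddle point has a barrier of 30.4 kcal/mol, in free energy, above the complex of the two partners. The potential was trained to match ωB97M-V in def2-TZVPD.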